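In `Clc1cccc([C@@H:3]2[CH:7]=[CH:6][CH2:1][CH:10]=[CH:11]2)c1>>Clc1cccc(-[c:3]2[cH:7][cH:6][cH:1][cH:10][cH:11]2)c1.[H][H]`, the bond H3-H1 has to be made, and the bonds H3-C3 and C1-H1 have to be broken. The step drawn here, read from left to right, is a loss of dihydrogen from a cyclohexa-1,4-diene to an arene.

What is the reactant? It is `Clc1cccc([CH:3]2[CH:7]=[CH:6][CH2:1][CH:10]=[CH:11]2)c1`, which holds a six-membered carbon ring made of C3, C7, C6, C1, C10 and C11. The double bonds of this ring, as drawn, are C7-C6 and C10-C11, and each of these four carbons carries one hydrogen.

What sits at the two reacting carbons? C3 carries H3 and a chlorophenyl group, joined to it by a carbon-carbon single bond. In that benzene ring, one ring carbon lies between the chlorine and the carbon linked to C3. C1 is a methylene carbon, carrying H1 and a second hydrogen. C3 and C1 are linked through two ring atoms on each side: C7 and C6 on one path, C11 and C10 on the other.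

What happens to the bonds of the ring? C3-C7, C3-C11, C6-C1 and C1-C10 are single as drawn, and all four gain double-bond character. C7-C6 and C10-C11 are double as drawn and lose that plain double character.

What comes out? Two molecules leave the step: `[H][H]`, which is H3 bound to H1, and `Clc1cccc(-[c:3]2[cH:7][cH:6][cH:1][cH:10][cH:11]2)c1`, in which the six ring carbons now form a new benzene ring. In it C3 bears the chlorophenyl group and no hydrogen, and C1 bears one hydrogen.

The geometries come from B3LYP-D3(BJ)/def2-SVP; the barriers, electronic energies in the gas phase, count from the reactant at its lowest located minimum. Between M06-2X/def2-TZVP and ωB97M-V/def2-TZVP this step's barrier moves by -0.3 kcal/mol: from 49.1 kcal/mol to 48.8 kcal/mol. Of its class 73 steps are computed alike: for them that move has a median of -0.7 kcal/mol, and eight of ten lie between -0.9 kcal/mol and -0.4 kcal/mol: this step lies over the upper end of that span. What to allow for on a next step of this class computed alike: 0.3 kcal/mol around the barrier at M06-2X/def2-TZVP with the class's median added, as in eight of ten or more of these steps. For this step the sum is 48.4 kcal/mol and the barrier at ωB97M-V/def2-TZVP 48.8 kcal/mol: 0.4 kcal/mol apart, outside the allowance.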